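Both reactions start from the same diazo ester, `COC(=O)C=[N+]=[N-]`, and both add it across the triple bond of an alkyne that carries a hydrogen at one end. With the methyl group the step is drawn as `COC(=O)[CH:9]=[N+:8]=[N-:7].C[C:6]#[CH:2]>>COC(=O)[C@H:9]1[N:8]=[N:7][C:6](C)=[CH:2]1`, and with the methoxy group as `COC(=O)[CH:9]=[N+:8]=[N-:7].CO[C:6]#[CH:2]>>COC(=O)[C@H:9]1[N:8]=[N:7][C:6](OC)=[CH:2]1`. In both drawings the same atoms react. Two bonds form, C9-C2 and N7-C6, and a ring of five atoms closes through C9, N8, N7, C6 and C2. Within that ring C9-N8 drops to a single bond, and C2-C6 drops from a triple to a double bond. The ester group stays on C9 throughout.

One thing differs: the group on C6. C6 is itself a reacting atom: it receives the new bond to N7, and the varied group stands directly on it. The atom bound to C6 is a carbon in the methyl member and an oxygen in the methoxy member. How high is the barrier in each member? How long are the two new bonds at each transition state, and does the bond on C6 respond in the same way as the bond on C2? Where does each step end?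

What follows is electronic energy at ωB97M-V/def2-TZVP on geometries from B3LYP-D3(BJ)/def2-SVP in the gas phase, with each barrier counted from the separated molecules, wherever nothing else is named. In the calculation, from the methyl member to the methoxy member the barrier in electronic energy above the separated molecules at ωB97M-V/def2-TZVP//B3LYP-D3(BJ)/def2-SVP in the gas phase goes down by 1.3 kcal/mol, from 20.2 kcal/mol to 18.9 kcal/mol.

The varied group stands on C6. The bond to look at now is N7-C6, and in the optimised structures N7-C6 at the transition state of the methoxy member, 2.24 Å, is shorter than that bond at the transition state of the methyl member, 2.28 Å. C2 carries a hydrogen and stands one atom away from the varied group. There the new bond is C9-C2, and C9-C2 at the transition state of the methyl member, 2.20 Å, is shorter than that bond at the transition state of the methoxy member, 2.28 Å. Progress can also be read from bond orders, and by bond order is meant the Wiberg bond order in the IAO basis, at B3LYP-D3(BJ)/def2-SVP. Counted that way, the two members are about the same in the share of its change in bond order that C9-C2 has made and the share of its change in bond order that N7-C6 has made, all at the transition state. As for the position on the path, the transition state is early in both members.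

The step ends in the ring of five atoms, and for this end of the path the reaction energy in electronic energy between the separate, relaxed molecules of the two sides at ωB97M-V/def2-TZVP//B3LYP-D3(BJ)/def2-SVP in the gas phase for the methyl member, -47.9 kcal/mol, is higher than that for the methoxy member, -58.5 kcal/mol. For comparison, the barrier in electronic energy above the separated molecules at B3LYP-D3(BJ)/def2-SVP in the gas phase for the methyl member, 16.4 kcal/mol, and that for the methoxy member, 15.7 kcal/mol, are about the same.

Does the C9-C2 distance at the transition state go along with the barrier here?

In this pair the lower barrier in electronic energy above the separated molecules at ωB97M-V/def2-TZVP//B3LYP-D3(BJ)/def2-SVP in the gas phase goes with the longer C9-C2 distance at the transition state.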